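Which bonds have to be made and broken in `CCC(=O)[N-:3][N+:9](C)=[CH2:1].c1coc([C:4]#[CH:6])c1>>CCC(=O)[N:3]1[N:9](C)[CH2:1][CH:6]=[C:4]1c1ccco1`? C1-C6 and N3-C4 form, C1-N9 drops to a single bond, and C6-C4 goes from a triple to a double bond. As drawn, from left to right, this step is a 1,3-dipolar cycloaddition of an azomethine imine to an alkyne.

Now take the two molecules one at a time. Start with `[CH2:1]=[N+:9](C)[N-:3]C(=O)CC`, where you can follow a chain of three atoms: C1, N9 and N3. What sits on each of them? C1 is a methylene end, bearing two hydrogens and double-bonded to N9. N9 carries the formal positive charge and a methyl group. N3 carries the formal negative charge and a propanoyl group, whose carbonyl carbon is bonded directly to N3.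

And the other molecule? `[CH:6]#[C:4]c1ccco1` is a terminal alkyne with two different ends: C6 bears one hydrogen, and C4 bears a furan ring, joined through the ring carbon next to the ring oxygen.

What is new in `CCC(=O)[N:3]1[C:4](c2ccco2)=[CH:6][CH2:1][N:9]1C`? You now have a five-membered ring made of N3, N9, C1, C6 and C4. C1 stands between N9 and C6 with its two hydrogens, C4 bears the furan ring and is bonded to N3, and N3 bears the propanoyl group. The formal charges of the two nitrogens have cancelled, leaving a neutral molecule.

Both barriers are electronic energies in the gas phase, counted from the separated molecules, on geometries from B3LYP-D3(BJ)/def2-SVP. -10.0 kcal/mol: by so much this step's barrier moves from B3LYP/def2-SVP, 15.8 kcal/mol, to B3LYP-D3(BJ)/def2-SVP, 5.8 kcal/mol. In its class 392 steps are computed alike, median move -8.6 kcal/mol; eight of ten of those steps lie between -10.1 kcal/mol and -7.3 kcal/mol: this step lies inside that span. For a next step computed alike expect the barrier at B3LYP-D3(BJ)/def2-SVP within 1.5 kcal/mol of its barrier at B3LYP/def2-SVP plus the class's median: the sum lay that near in eight of ten or more of the steps counted. The bare distance between this step's two barriers is 10.0 kcal/mol; the sum comes to 7.2 kcal/mol with the median, 1.4 kcal/mol away: within the allowance. The 392 steps counted include this step.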